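`CC[CH:2]=[C:3]=O.CC[C:5](C)=[C:4]=O`

An ethyl group and a hydrogen sit on C2, while an ethyl group and a methyl group sit on C5, in the reaction as drawn: `CC[CH:2]=[C:3]=O.CC[C:5](C)=[C:4]=O>>CC[C@H:2]1[C:3](=O)[C@:5](C)(CC)[C:4]1=O`. The step drawn here, read from left to right, is a [2+2] cycloaddition of two ketenes to a cyclobutane-1,3-dione.

What is each molecule? In `CC[CH:2]=[C:3]=O`, C2 is double-bonded to C3, and C3 carries a doubly bonded oxygen. C3 bears no hydrogen and no alkyl group. In `CC[C:5](C)=[C:4]=O`, C5 is double-bonded to C4, and C4 carries a doubly bonded oxygen. C4 likewise bears no hydrogen and no alkyl group, and C5 bears no hydrogen at all. The two molecules therefore differ at one place: a hydrogen on C2 stands where C5 has its methyl group.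

Which atoms become joined? C2-C4 forms, linking the ethyl-bearing end of one ketene to the central carbon of the other. C3-C5 forms, linking the remaining central carbon to the end that bears methyl and ethyl. Two bonds form, and no bond breaks.

What becomes of the double bonds between carbons? C2-C3 drops to a single bond. C5-C4 drops to a single bond. A carbon-oxygen double bond stands at C3 and at C4 on both sides of the arrow.

What is new in the product? The structure `CC[C@H:2]1[C:3](=O)[C@:5](C)(CC)[C:4]1=O` has a four-membered ring of carbons, running C2, C3, C5, C4 and back to C2. C3 and C4 are now ring ketone carbons, with C2 between them on one side and C5 on the other. C2 bears its hydrogen and ethyl group, C5 its methyl and ethyl groups, and both are drawn as stereocentres.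

How high is the barrier to this ring, and how far apart do its two kinds of energy stand? Counted from the separated molecules; in this class two molecules meet at the saddle point; all at B3LYP-D3(BJ)/def2-SVP, geometries and harmonic frequencies too, as ideal gases at 298.15 K and 1 atm each. Added here are the changes in zero-point energy and thermal enthalpy and the entropy term, which is minus the temperature times the change in entropy. In electronic energy 17.1 kcal/mol, in free energy 31.8 kcal/mol: this reaction's correction comes to +14.7 kcal/mol. Two molecules become one unit at the saddle point, so free motion turns into vibration: the entropy term alone comes to +14.2 kcal/mol. 99 reactions counted for the class: a median correction of +13.8 kcal/mol, four in five between +12.9 kcal/mol and +14.7 kcal/mol; here it lies at the upper end of that range. Among these reactions a correction of +13.8 kcal/mol brought the electronic barrier to the one in free energy, within a margin of 0.9 kcal/mol, in at least four cases in five. Here: 30.9 kcal/mol by the sum, 31.8 kcal/mol by the calculation: 0.9 kcal/mol apart, inside the margin.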